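On the alkyne `CC(C)(F)[C:7]#[CH:4]`, C7 bears a carbon that carries a fluorine and two methyl groups, and C4, at the other end of the triple bond, bears one hydrogen. In the sulfenic acid `C[S:2][OH:1]`, S2 bears a methyl group and O1, and O1 bears H1. The reaction as drawn is `CC(C)(F)[C:7]#[CH:4].C[S:2][OH:1]>>CC(C)(F)[C:7](=[CH2:4])[S@:2](C)=[O:1]`. The step drawn here, read from left to right, is a syn addition of a sulfenic acid to an alkyne over five centres, giving the vinyl sulfoxide. H1 passes from O1 to C4: the O1-H1 bond breaks and the C4-H1 bond forms. In the same step the C7-S2 bond forms, placing sulfur on the alkyne carbon next to the fluorine-bearing carbon. C4-C7, drawn triple in the alkyne, is drawn double in the vinyl sulfoxide `CC(C)(F)[C:7](=[CH2:4])[S@:2](C)=[O:1]`, where C4 is a methylene end. S2 is drawn there with a double bond to O1 and a defined configuration. No structure was relaxed in a solvent model: each such model acts on the gas-phase geometries as they are; every barrier here is an electronic energy at B3LYP-D3(BJ)/def2-SVP; each barrier stands above the separated molecules. This step has a barrier of 2.1 kcal/mol in the gas phase and one of 6.4 kcal/mol in a conductor-like polarizable continuum model of acetonitrile, and the shift is +4.3 kcal/mol. Taking the 338 counted steps of the class together, the same change of medium shifts the barrier by +3.0 kcal/mol in the median, and by +2.3 kcal/mol to +3.7 kcal/mol in eight of ten; this step, itself counted, lies above that span. With a further step of the class in view, to get the barrier in the conductor-like model of acetonitrile, add 3.0 kcal/mol to the one in the gas phase, the margin being 0.7 kcal/mol, the span's greatest distance from the median; such a margin leaves the continuum model's own error aside. With this step's own numbers the rule reads 2.1 kcal/mol plus 3.0 kcal/mol, or 5.1 kcal/mol; the calculation in the conductor-like model of acetonitrile gives 6.4 kcal/mol, so that 1.3 kcal/mol lies between the two, outside the margin; had nothing been added, 4.3 kcal/mol would lie between the two.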